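What sits on the reacting atoms? The step as drawn is `o1[cH:8][cH:7][cH:9][cH:4]1.CN(C)C(=O)[CH:1]=[CH2:2]>>CN(C)C(=O)[C@H:1]1[C@@H:4]2O[C@@H:8]([CH:7]=[CH:9]2)[CH2:2]1`. In the five-membered ring of `[cH:9]1[cH:7][cH:8]o[cH:4]1`, C4 and C8 are each bonded to the ring oxygen and each carries one hydrogen, with C7 and C9 between them. In `[CH2:2]=[CH:1]C(=O)N(C)C`, the dimethylamide group stands on C1, and C2 is a methylene end.

As drawn, from left to right, this step is a Diels-Alder reaction.

Which bonds have to change? Two bonds form, C8-C2 and C4-C1. C2-C1 drops to a single bond. C8-C7 and C9-C4 drop to single bonds, and C7-C9 rises to a double bond. The ring oxygen stays on C4 and C8 and bridges them in the product. The transition state in question is endo, with the amide carbonyl group s-cis to the reacting C2-C1 double bond.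

What could be said from the structures alone? The forecaster reasoned that the carbonyl group would pull electron density from the double bond and lower the barrier. It reasoned that the nitrogen lone pair would blunt that pull. The forecaster argued that cycloaddition would sacrifice the stabilization of the furan ring. It expected that sacrifice to temper the energy gained from the new bonds.

Before any energy can mean anything, its convention has to be fixed. The setting, unless another is named: electronic energy, ωB97M-V/def2-TZVP//B3LYP-D3(BJ)/def2-SVP, the gas phase, with a barrier measured from the separated molecules.

How high is the climb, then? The calculation finds a barrier of 18.1 kcal/mol at ωB97M-V/def2-TZVP//B3LYP-D3(BJ)/def2-SVP in the gas phase, in electronic energy, above the separated molecules. The blind forecast of 18.0 kcal/mol for the barrier in electronic energy above the separated molecules at ωB97M-V/def2-TZVP//B3LYP-D3(BJ)/def2-SVP in the gas phase lies 0.1 kcal/mol under the calculated value and counts as a hit.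

Is that zero the one to trust blindly? The separated molecules are one starting point, and the complex of the two partners is another. The same saddle point carries a barrier of 22.9 kcal/mol at ωB97M-V/def2-TZVP//B3LYP-D3(BJ)/def2-SVP in the gas phase, in electronic energy, above the complex of the two partners.

How far apart do the two zeros lie at the level of the geometries? There, counted from the complex of the two partners the barrier in electronic energy at B3LYP-D3(BJ)/def2-SVP in the gas phase is 6.4 kcal/mol higher than counted from the separated molecules. Keep basis-set superposition in mind: with a double-zeta basis, partners that sit close use each other's basis functions, so the complex and the saddle point both come out a few kcal/mol too low relative to the separated molecules.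

What happens when the structures stay fixed and the level changes? Level after level on the same structures (the saddle point and the minima on both sides, from B3LYP-D3(BJ)/def2-SVP), the barrier in electronic energy above the separated molecules in the gas phase reads 14.2 kcal/mol at B3LYP-D3(BJ)/def2-SVP, 22.2 kcal/mol at B3LYP/6-31G(d), 10.6 kcal/mol at PBE0-D3(BJ)/def2-SVP and 18.1 kcal/mol at ωB97M-V/def2-TZVP. Taken one at a time, from B3LYP-D3(BJ)/def2-SVP to B3LYP/6-31G(d)//B3LYP-D3(BJ)/def2-SVP the barrier, counted from the separated molecules, rises by 8.0 kcal/mol; both barriers are in electronic energy in the gas phase. In the same comparison, from B3LYP-D3(BJ)/def2-SVP to PBE0-D3(BJ)/def2-SVP//B3LYP-D3(BJ)/def2-SVP the barrier, counted from the separated molecules, falls by 3.6 kcal/mol; both barriers are in electronic energy in the gas phase.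

Where does the step lead? It has a reaction energy of -15.0 kcal/mol at ωB97M-V/def2-TZVP//B3LYP-D3(BJ)/def2-SVP in the gas phase, in electronic energy, between the separate, relaxed molecules of the two sides. The blind forecast of -14.0 kcal/mol for the reaction energy in electronic energy between the separate, relaxed molecules of the two sides at ωB97M-V/def2-TZVP//B3LYP-D3(BJ)/def2-SVP in the gas phase lies 1.0 kcal/mol over the calculated value and counts as a hit. The path has a reaction energy of -9.8 kcal/mol at ωB97M-V/def2-TZVP//B3LYP-D3(BJ)/def2-SVP in the gas phase, in electronic energy, between the minima at the two ends of the path. It also has a reaction energy of -4.0 kcal/mol at B3LYP-D3(BJ)/def2-SVP in the gas phase, in electronic energy, between the minima at the two ends of the path.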